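For the step `NC(=O)[NH:6][CH:7]=O>>[H][H].NC(=O)[N:6]=[C:7]=O`, which bonds change, how is its barrier corrected, and what margin does a further step of its class call for? The bonds change in a ring of four atoms at the saddle point: N6, C7, H7 and H6. The class of this step gathers steps that start from one molecule, drawn from two public data sets and recomputed at one level, in each of which, as here, a hydrogen-hydrogen bond forms, a carbon-hydrogen bond breaks, a hydrogen-nitrogen bond breaks and a carbon-nitrogen single bond becomes a double bond. The class takes in which changing bonds share an atom and leaves out all else in a structure; in size the members go up to 8 non-hydrogen atoms. The reactant is a urea with a formyl group on one of its nitrogens. That nitrogen is N6, which bears H6 and is bonded to two carbonyl carbons, the urea carbon and C7. C7 is the formyl carbon and carries H7 and a doubly bonded oxygen. The urea carbon also carries its own carbonyl oxygen and an amino group. H7 and H6 stand on neighbouring atoms, joined through N6-C7. In this step C7-H7 breaks, N6-H6 breaks and H7-H6 forms, which gives a molecule of dihydrogen. N6-C7 rises to a double bond. The second product is an isocyanate: N6 and C7 now bear no hydrogen, and C7 is doubly bonded to both N6 and its oxygen. The two barriers told here count from the minimum at the reactant end of the path; in this class one molecule passes through the saddle point; all at B3LYP-D3(BJ)/def2-SVP in the gas phase, the geometries and harmonic frequencies too. To the electronic barrier is added the change in zero-point energy, the energy that a molecule's vibrations keep even at absolute zero. This step has an electronic barrier of 75.8 kcal/mol; with zero-point energy it stands at 69.1 kcal/mol: a correction of -6.7 kcal/mol. In the 50 steps counted for this class the median correction is -6.8 kcal/mol, four in five from -8.1 kcal/mol to -6.3 kcal/mol; this step's correction lies inside that range. A margin of 1.3 kcal/mol around the electronic barrier less 6.8 kcal/mol took in at least four in five of these steps: keep it for a further step. What the median correction gives here, 69.0 kcal/mol, misses the computed 69.1 kcal/mol by 0.1 kcal/mol: inside the margin.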